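`C[C:7]#[N+:1][CH2-:6].C[C:9](C)=[N:4]C(F)(F)F`

What do the two molecules of this step become, which bonds are new, and what stands at each reacting atom? On the left, C7 of `C[C:7]#[N+:1][CH2-:6]` carries a methyl group, C6 is a methylene end with the formal negative charge, and N1 between them has the formal positive charge; C9 of `C[C:9](C)=[N:4]C(F)(F)F` carries two methyl groups, and N4 carries a trifluoromethyl group. On the right stands `C[C:7]1=[N:1][CH2:6][N:4](C(F)(F)F)[C:9]1(C)C`. As drawn, from left to right, this step is a 1,3-dipolar cycloaddition of a nitrile ylide to an imine. The reacting atoms of the ylide are its two ends, C7 and C6, joined through N1. Those of the imine are C9 and N4, joined by a double bond. Two bonds form. C7-C9 forms between the substituted end of the ylide and the imine carbon, and C6-N4 forms between the methylene end and the imine nitrogen. The C9-N4 double bond drops to a single bond. The triple bond of the ylide appears in the product as a double bond. The product holds a five-membered ring of three carbon atoms and two nitrogen atoms, and it carries no formal charge. In it, C9 has three carbon neighbours and one nitrogen neighbour: C7, its two methyl groups and N4. N4 has three carbon neighbours: C6, C9 and the carbon of the trifluoromethyl group. C6 stands between N1 and N4. Each reaction energy is taken between the separate, relaxed molecules of the two sides; electronic energies in the gas phase are used throughout; only the level of the energy changes: the geometries are those of B3LYP-D3(BJ)/def2-SVP. From B3LYP-D3(BJ)/def2-SVP to ωB97M-V/def2-TZVP this step's reaction energy goes from -65.0 kcal/mol to -69.4 kcal/mol; that is a shift of -4.4 kcal/mol. Among the 45 steps counted for this class, the shift has its median at -4.8 kcal/mol; -5.6 kcal/mol to -3.9 kcal/mol holds eight of ten; among those counted, this step lies inside that span. For a further step in this class, take 4.8 kcal/mol off the value at B3LYP-D3(BJ)/def2-SVP, and the result estimates its reaction energy at ωB97M-V/def2-TZVP, give or take 0.9 kcal/mol, as far as that span reaches from the median; it is the shift's spread that the margin measures: how near either level comes to the true value is another matter. This step by the rule: -65.0 kcal/mol less 4.8 kcal/mol comes to -69.8 kcal/mol; the value computed at ωB97M-V/def2-TZVP is -69.4 kcal/mol; 0.4 kcal/mol apart, inside the margin.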